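`CC[C@@:2]1(c2ccccc2Cl)[CH2:3][C:6](=O)[O:8]1`

Look first at the ring carbon C2 in the drawing. It carries an ethyl group and an aryl ring with a chlorine ortho to the point of attachment, and it is also bonded to the ring oxygen O8 and to the ring methylene C3. C3 has nothing on it but its two hydrogens, and it is joined to the carbonyl carbon C6, which closes back to O8. The step as drawn is `CC[C@@:2]1(c2ccccc2Cl)[CH2:3][C:6](=O)[O:8]1>>CC[C:2](c1ccccc1Cl)=[CH2:3].O=[C:6]=[O:8]`. As drawn, from left to right, this step is a loss of carbon dioxide from a beta-lactone ([2+2] cycloreversion to an alkene).

The ring of the reactant has four members, three carbons and one oxygen. The reactant is drawn with a defined stereocentre at C2, and the alkene on the right has none. Reading across the arrow, two ring bonds break: C3-C6 and C2-O8. C3-C2 rises to a double bond, which gives an alkene with C3 as its methylene end. O8-C6 rises to a double bond too, so C6 ends up as the central carbon of carbon dioxide. The carbonyl oxygen on C6 sits outside the ring and becomes the second oxygen of that molecule. The ethyl group, the aryl ring and its chlorine all stay on C2.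

From these structures one would expect a single transition state with no intermediate on the way. The forecaster reasoned that the two breaking bonds would differ electronically and would not move evenly. It expected C2-O8 to stretch first. The forecaster argued that partial heterolysis of that bond would leave a tertiary benzylic cationic centre at C2 that the aryl ring could delocalize. It expected C3-C6 to have no such help and to break later as the alkene took shape. The forecaster reasoned that a very stable small molecule as product would pull the transition state forward and that the rearrangement of the carboxyl fragment would hold it back. It concluded that the transition state would be central. The forecaster thought that the ethyl and aryl groups on C2 would ease the climb by helping to carry the positive charge.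

For anyone who makes these rings, the questions are plain. Where on the way is the top, which ring bond goes ahead of the other, and what is the price in energy?

Now to the calculation. Energies are given in electronic energy at B3LYP-D3(BJ)/def2-SVP in the gas phase, unless something else is named, and a barrier is counted from the minimum at the reactant end of the path. By bond order is meant the Wiberg bond order in the IAO basis.

Near the reactant end of the stretch, the two bonds to watch are the ring bonds C3-C6 and C2-O8. 3% into the stretch of the path in which the bonds change, the electronic energy at B3LYP-D3(BJ)/def2-SVP in the gas phase stands at 9.7 kcal/mol above the minimum at the reactant end of the path; C3-C6 is 1.51 Å long (bond order 0.94), C2-O8 is 1.70 Å long (0.78).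

Where along the way does the transition state sit? The transition state lies at 54% of the stretch of the path in which the bonds change. Now look at the same two ring bonds at that place. 54% into the stretch of the path in which the bonds change, the electronic energy at B3LYP-D3(BJ)/def2-SVP in the gas phase stands at 33.6 kcal/mol above the minimum at the reactant end of the path; C3-C6 is 1.73 Å long (bond order 0.62), C2-O8 is 2.24 Å long (0.16). At 54% of that stretch the path is not yet at its end: the energy there lies 45.2 kcal/mol above the minimum at the product end of the path. The calculation gives the step as a whole a -11.6 kcal/mol reaction energy in electronic energy between the minima at the two ends of the path at B3LYP-D3(BJ)/def2-SVP in the gas phase.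

How high is the climb? In the calculation it comes out as a barrier of 33.6 kcal/mol in electronic energy above the minimum at the reactant end of the path at B3LYP-D3(BJ)/def2-SVP in the gas phase. Beside that number stands a barrier of 39.0 kcal/mol in electronic energy above the minimum at the reactant end of the path at ωB97M-V/def2-TZVP//B3LYP-D3(BJ)/def2-SVP in the gas phase. The blind forecast of 32.0 kcal/mol for the barrier in electronic energy above the minimum at the reactant end of the path at B3LYP-D3(BJ)/def2-SVP in the gas phase lies 1.6 kcal/mol under the calculated value and counts as a hit.

On the position of the saddle point, the blind forecast that the transition state would be central holds: judged by how far the bond changes have come, the transition state is central.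

Which ring bond moves ahead of the other? C2-O8 reaches half of its change at 38% of the stretch of the path in which the bonds change, while C3-C6 reaches half of its change at 62% of that stretch. C2-O8 is further along than C3-C6 at the transition state. The blind forecast that C2-O8 would change before C3-C6 along the path holds: along the path C2-O8 changes before C3-C6.

Last, the overall shape of the path: the forecast that the path would run in one stage holds: the path runs in one stage.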